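For the step `C[C@@H:6]1[O:4][C:9](=O)[CH2:8][CH:1]=[C:7]1c1ccc(Cl)cc1>>C/[CH:6]=[C:7](\c1ccc(Cl)cc1)[CH:1]=[CH2:8].O=[C:9]=[O:4]`, how high is the barrier, where does the transition state lie, and in what order do the bonds change?

C6 carries a methyl group and is bonded to the ring oxygen O4. C7, next to C6, bears the chlorophenyl ring and is double-bonded to C1. C9 is the carbonyl carbon of the lactone, joined to O4 and to the methylene carbon C8, and C8 is joined to C1. The lactone ring has six members. As drawn, two bonds break, C8-C9 and C6-O4. In the drawing, C8-C1 and C7-C6 rise to double bonds, C1-C7 drops to a single bond, and O4-C9 rises to a double bond.

The step drawn here, read from left to right, is a retro-hetero-Diels-Alder loss of carbon dioxide from a 3,6-dihydro-2-pyranone to a diene.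

The forecaster reasoned that the step should pass through one transition state with no intermediate, so the path should run in one stage. Stretching C6-O4 should put positive character on C6. The forecaster mistakenly reasoned that this charge should spread onto C7 and into the chlorophenyl ring; in fact C7 is the middle carbon of an allyl unit, so resonance spreads the charge onto C1 instead. Stretching C8-C9 should put negative character on C8, and that charge was expected to find less stabilization. The forecaster concluded that C6-O4 should change before C8-C9. The forecaster thought that loss of carbon dioxide from this ring should need forcing thermal conditions. Diene conjugation and the aryl group should lower the barrier somewhat. The forecaster reasoned that the loss of carbon dioxide should be close to thermoneutral or mildly endothermic, so the transition state should be central.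

Now follow the path from its reactant end. Barriers are counted from the minimum at the reactant end of the path; unless something else is named they are given in electronic energy, in the gas phase, at B3LYP-D3(BJ)/def2-SVP. The bond orders are of Wiberg's kind, in the IAO basis.

The bonds to watch are C8-C9 and C6-O4: at 3% of the stretch of the path in which the bonds change the electronic energy at B3LYP-D3(BJ)/def2-SVP in the gas phase is 14.0 kcal/mol above the minimum at the reactant end of the path, with C8-C9 at 1.53 Å (bond order 0.94), C6-O4 at 1.61 Å (0.82). Look again at the same two bonds, C8-C9 and C6-O4: at 50% of that stretch the energy is 37.0 kcal/mol, with C8-C9 at 1.72 Å (bond order 0.68), C6-O4 at 2.18 Å (0.31). The point at 50% of that stretch is not the path's end: its energy stands 35.6 kcal/mol above the minimum at the product end of the path. The step has a reaction energy of 1.4 kcal/mol in electronic energy between the minima at the two ends of the path at B3LYP-D3(BJ)/def2-SVP in the gas phase.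

How high is the barrier? The calculation gives a 37.2 kcal/mol barrier in electronic energy above the minimum at the reactant end of the path at B3LYP-D3(BJ)/def2-SVP in the gas phase. Beside this stands a 42.6 kcal/mol barrier in electronic energy above the minimum at the reactant end of the path at ωB97M-V/def2-TZVP//B3LYP-D3(BJ)/def2-SVP in the gas phase. The blind forecast of 38.0 kcal/mol for the barrier in electronic energy above the minimum at the reactant end of the path at B3LYP-D3(BJ)/def2-SVP in the gas phase was 0.8 kcal/mol too high, which counts as a hit.

Where does the transition state lie? The transition state lies at 54% of the stretch of the path in which the bonds change. On its position, the blind forecast that the transition state would be central holds: judged by how far the bond changes have come, the transition state is central.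

Do C6-O4 and C8-C9 change together or one after the other? C6-O4 is half changed at 40% of the stretch of the path in which the bonds change, while C8-C9 is half changed at 62% of that stretch. At the transition state, C8-C9 is less advanced than C6-O4. The blind forecast that C6-O4 would change before C8-C9 along the path holds: along the path C6-O4 changes before C8-C9. As for the shape of the path, the forecast that the path would run in one stage holds: along the path the bonds change in one stage.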